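Exam question: trace the step `O=[c:9]1[o:3][n:4][c:2](-[c:7]2ccc(-c3ccoc3)nc2)[o:6]1>>O=[C:9]=[O:3].c1cc(-c2cc[c:7]([N:4]=[C:2]=[O:6])cn2)co1` from the reactant end of its path to the product end, bond by bond.

At the reactant end stands `O=[c:9]1[o:3][n:4][c:2](-[c:7]2ccc(-c3ccoc3)nc2)[o:6]1`. Its five-membered ring runs from C9 through O3, N4, C2 and O6 back to C9. C9 carries an exocyclic carbonyl oxygen, N4 is double-bonded to C2, and C2 also carries the pyridine ring through C7. A furan ring stands on the pyridine carbon opposite C7, next to the ring nitrogen, and the furan ring has no bond among those that change as drawn.

The step drawn here, read from left to right, is a loss of carbon dioxide from a dioxazolone to an isocyanate (the Lossen type).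

Read from the drawing, carbon dioxide `O=[C:9]=[O:3]` takes C9 and O3, and `[O:6]=[C:2]=[N:4][c:7]1ccc(-c2ccoc2)nc1` keeps N4, C2 and O6 as its isocyanate group, with N4 now on C7. So one bond forms, C7-N4, and three break: C7-C2, N4-O3 and C9-O6. The pyridine ring thus passes from C2 to N4. C2-O6 rises to a double bond, and O3-C9 rises to a double bond.

What follows is electronic energy at B3LYP-D3(BJ)/def2-SVP in the gas phase wherever nothing else is named, with each barrier counted from the minimum at the reactant end of the path. Bond orders are Wiberg bond orders in the IAO basis.

Take the atoms C7 and N4 and the ring bonds N4-O3 and C9-O6: at 1% of the stretch of the path in which the bonds change the electronic energy at B3LYP-D3(BJ)/def2-SVP in the gas phase is 10.2 kcal/mol above the minimum at the reactant end of the path, with C7-N4 at 2.40 Å (bond order 0.01), C7-C2 at 1.50 Å (1.00), N4-O3 at 1.45 Å (0.96), C9-O6 at 1.49 Å (0.86).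

Where does the transition state lie on this stretch? The transition state lies at 35% of the stretch of the path in which the bonds change.

How far have the bond changes come there? Judged by how far the bond changes have come at the transition state, 45% on average (under 40% early, over 60% late), the transition state is central; the per cent of the stretch says where it lies on the way, which is another measure.

How do the ring bonds stand against the two bonds at C7 at the transition state? At the transition state, C7-N4 is less advanced than C9-O6, and at the transition state, C7-C2 is less advanced than C9-O6. In the same way, N4-O3 is further along than C7-N4 at the transition state, and N4-O3 is further along than C7-C2 at the transition state. For the pair at C7, C7-C2 and C7-N4 are about equally far along at the transition state.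

How high does the energy stand at that saddle point? The climb comes out as a 41.5 kcal/mol barrier in electronic energy above the minimum at the reactant end of the path at B3LYP-D3(BJ)/def2-SVP in the gas phase, beside a 44.5 kcal/mol barrier in electronic energy above the minimum at the reactant end of the path at ωB97M-V/def2-TZVP//B3LYP-D3(BJ)/def2-SVP in the gas phase.

Do the bonds change together or one after the other? Along the path N4-O3 changes before C7-N4, and along the path N4-O3 changes before C7-C2. Likewise, along the path C7-N4 lags behind C9-O6, and along the path C7-C2 lags behind C9-O6. Along the path the bonds change in one stage.

At which place on the stretch does each bond reach its midpoint? Of the ring bonds, C9-O6 is half changed at 19% of the stretch of the path in which the bonds change, and N4-O3 is half changed at 28% of that stretch. For the pair at C7, C7-N4 is half changed at 59% of that stretch, and C7-C2 is half changed at 62% of that stretch.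

The atom to look at now is C7, with its partners N4 and C2: at 98% of the stretch of the path in which the bonds change the electronic energy at B3LYP-D3(BJ)/def2-SVP in the gas phase is 15.0 kcal/mol below the minimum at the reactant end of the path, with C7-N4 at 1.44 Å (bond order 0.93), C7-C2 at 2.03 Å (0.09), N4-O3 at 2.72 Å (0.00), C9-O6 at 2.57 Å (0.01).

The point at 98% of that stretch is not the path's end: its energy stands 30.8 kcal/mol above the minimum at the product end of the path. The calculation gives a -45.8 kcal/mol reaction energy in electronic energy between the minima at the two ends of the path at B3LYP-D3(BJ)/def2-SVP in the gas phase.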